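Notes to self on one step. A pyridine ring hangs on a six-membered carbon ring, and the other molecule is the smallest alkyne. The whole step as drawn: `c1ccc([C:2]2=[CH:10][CH:1]=[CH:11][CH2:5][CH2:3]2)nc1.[CH:4]#[CH:7]>>c1ccc(-[c:2]2[cH:3][cH:5][cH:11][cH:1][cH:10]2)nc1.[CH2:4]=[CH2:7]`. The pyridine ring stands on C2, which is bonded to C3 and C10. C3 carries H3, and its ring neighbour C5 carries H5. The pyridine ring is therefore next to one hydrogen-bearing carbon and one atom further from the other. C2-C10 and C1-C11 are drawn double. Partner A is `[CH:1]1=[CH:11][CH2:5][CH2:3][C:2](c2ccccn2)=[CH:10]1`, which bears C1, C2, C3, C5, H5, H3, C10 and C11, and partner B is `[CH:4]#[CH:7]`, which bears C4 and C7. As drawn, from left to right, this step is a transfer of two hydrogens from a cyclohexadiene to an alkyne, drawn as one step.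

Reading the two sides against each other: H5 goes from C5 to C4, and H3 goes from C3 to C7. Two bonds form, H5-C4 and H3-C7, and two break, H5-C5 and C3-H3. C4-C7 is drawn triple on the left and double on the right, and the carbon ring ends as a benzene ring still carrying the pyridine ring. That leaves plenty to ask. How stretched are these four bonds at the saddle point? Do the two hydrogens move as a pair, or does one run ahead? Which partner gives up electrons?

Lengths come first. The saddle point has lengths of 1.51 Å for H5-C4 and 1.50 Å for H3-C7 and 1.26 Å for H5-C5 and 1.24 Å for C3-H3 at the transition state. For comparison, the starting structure has an H5-C5 distance of 1.11 Å at the reactant end of the path and a C3-H3 distance of 1.10 Å. How far has each bond come? The bond orders are of Wiberg's kind, in the IAO basis and the charges are IAO charges, at B3LYP-D3(BJ)/def2-SVP. On average the four forming and breaking bonds stand at 34% of their change in bond order at the transition state, and H5-C4, H3-C7, H5-C5 and C3-H3 are about equally far along at the transition state. Along the path H5-C4 and H3-C7 change together, and along the path H5-C5 and C3-H3 change together. The saddle point is early, and the path has a single stage. The alkyne carbons still show a bond order of 2.48 for C4-C7 at the transition state. In the carbon ring, the optimised structure has a bond order of 1.61 for C2-C10 and a bond order of 1.20 for C10-C1.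

Now the electrons. Partner A has given up 0.10 e of charge at the transition state, and partner B has taken up 0.10 e of charge at the transition state.

How high is the pass? Energies are given in electronic energy at ωB97M-V/def2-TZVP//B3LYP-D3(BJ)/def2-SVP in the gas phase and a barrier is counted from the complex of the two partners, unless something else is named. The calculation gives a 37.0 kcal/mol barrier above the complex of the two partners, in electronic energy at ωB97M-V/def2-TZVP//B3LYP-D3(BJ)/def2-SVP in the gas phase. What does it cost to bend each partner into shape? In the calculation, the electronic distortion energy of partner B at B3LYP-D3(BJ)/def2-SVP in the gas phase, 13.2 kcal/mol, is smaller than that of partner A, 23.8 kcal/mol. Against that cost stands an electronic interaction energy of -15.4 kcal/mol between the two distorted partners at the transition state at B3LYP-D3(BJ)/def2-SVP in the gas phase.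

Where does the step end? Computed for the whole path, the answer is a -48.5 kcal/mol reaction energy between the minima at the two ends of the path, in electronic energy at ωB97M-V/def2-TZVP//B3LYP-D3(BJ)/def2-SVP in the gas phase.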